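I start at the reactant end, with every bond still as drawn. The molecule is `C[C:2]1(N)[NH:7][C:5](=O)[CH2:8]1`. I read it as a ring of four atoms. C2 carries a methyl group and an amino group. C2 is joined to N7, N7 to the carbonyl carbon C5, C5 to the methylene carbon C8, and C8 closes the ring at C2.

Now the product side. I see two fragments, `[H]/[N:7]=[C:2](/C)N` and `O=[C:5]=[CH2:8]`. One keeps C2 and N7. The other keeps C5 and C8. So the ring is cut across into two pairs.

I list the changes. C2-C8 breaks. N7-C5 breaks. C2-N7 rises to a double bond. C8-C5 rises to a double bond. All four ring bonds are involved, and the reacting atoms are the four ring atoms themselves.

What is open? Do the two breaking bonds go as a pair, or one and then the other? Where along the path does the top of the climb lie? How high is it?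

I need conventions before any number. For the energies, the level is B3LYP-D3(BJ)/def2-SVP in the gas phase and the energies are given in electronic energy, unless something else is named; a barrier is counted from the minimum at the reactant end of the path. For the bonds, by bond order is meant the Wiberg bond order in the IAO basis, by charge the IAO charge.

I walk forward. My first stop lies in the opening part of the stretch. I look at the two ring bonds that have to be cut, their lengths and their bond orders, and at the energy there. The calculation gives that at 25% of the stretch of the path in which the bonds change the electronic energy at B3LYP-D3(BJ)/def2-SVP in the gas phase is 33.1 kcal/mol above the minimum at the reactant end of the path, with C2-C8 at 1.98 Å (bond order 0.68), N7-C5 at 1.44 Å (0.99).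

Two bonds, two sets of values, side by side. I hold on to them and ask for the sequence directly. According to the calculation, along the path C2-C8 changes before N7-C5.

Next question: where is the top? The calculation answers that the transition state comes at 49% of the stretch of the path in which the bonds change.

Then the height. I want the energy of that top against the four-membered ring I started from. For the climb the calculation gives a barrier of 42.1 kcal/mol in electronic energy above the minimum at the reactant end of the path at B3LYP-D3(BJ)/def2-SVP in the gas phase. I set a second evaluation on the same geometries right beside it, and there the calculation gives a barrier of 46.0 kcal/mol in electronic energy above the minimum at the reactant end of the path at ωB97M-V/def2-TZVP//B3LYP-D3(BJ)/def2-SVP in the gas phase.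

I move on past the top, to the close of the stretch. What to look at now? The same two distances again. I want to see where C2 stands against C8, where N7 stands against C5, and what bond order remains in each. I also want the energy at this place. From the calculation, at 100% of the stretch of the path in which the bonds change the electronic energy at B3LYP-D3(BJ)/def2-SVP in the gas phase is 28.8 kcal/mol above the minimum at the reactant end of the path, with C2-C8 at 3.07 Å (bond order 0.00), N7-C5 at 2.29 Å (0.12).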